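Question: for the rearrangement `N#Cc1ccc(/[CH:3]=[CH:7]/[O:2][CH2:9][CH:4]=[CH2:6])cc1>>N#Cc1ccc([C@H:3]([CH2:6][CH:4]=[CH2:9])[CH:7]=[O:2])cc1`, passing through a chair ring of six reacting atoms, where along the path does the transition state lie, in what sequence do the bonds change, and how high is the barrier?

Start with what the drawn reactant `N#Cc1ccc(/[CH:3]=[CH:7]/[O:2][CH2:9][CH:4]=[CH2:6])cc1` shows. C3 and C7 are the two carbons of an enol ether double bond. C3 carries a benzene ring that has a cyano group opposite the point of attachment. C7 is bonded to the ether oxygen O2. On the other side of O2 stands an allyl group: the methylene carbon C9, then C4, then the terminal methylene carbon C6. In the product `N#Cc1ccc([C@H:3]([CH2:6][CH:4]=[CH2:9])[CH:7]=[O:2])cc1` the aryl group is still on C3, which is now a saturated stereocentre. The bond C3-C6 forms and the bond O2-C9 breaks. The bond C7-O2 rises to a double bond, giving an aldehyde, and C9-C4 rises to a double bond, giving a new terminal alkene. The bond C3-C7 drops to a single bond, and C4-C6 drops to a single bond.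

What would one anticipate from these structures alone? The forecaster reasoned that a shift of this kind around a cyclic array should pass over a single saddle point with no intermediate. It thought that the cyano-bearing aryl group would make C3 a poor nucleophile toward C6, and that some negative charge could spread into the aryl ring as the carbon-oxygen bond loosens. The forecaster concluded that the bond at oxygen should lengthen while the new carbon-carbon bond would still be long. For the barrier the forecaster expected the usual range of this rearrangement, and it argued that conjugation of the aryl group with the developing carbonyl would bring the value down moderately, but that premise is mistaken: C3 becomes a saturated carbon between the two, and the aryl group's conjugation is with the C3-C7 double bond, which is lost. The forecaster judged that the strong carbonyl bond should make the step release energy, so that the transition state would stand before the midpoint.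

Now follow the computed path. Two conventions are needed. For the energies, unless something else is named, an energy here is an electronic energy at B3LYP-D3(BJ)/def2-SVP in the gas phase, and a barrier is counted from the minimum at the reactant end of the path. For the bonding, the charges are IAO charges and the bond orders are of Wiberg's kind, in the IAO basis.

On the way up, look at the ether bond and at the gap between the two carbon termini: at 24% of the stretch of the path in which the bonds change the electronic energy at B3LYP-D3(BJ)/def2-SVP in the gas phase is 23.8 kcal/mol above the minimum at the reactant end of the path, with C3-C6 at 2.51 Å (bond order 0.15), O2-C9 at 1.79 Å (0.60). The top of the profile comes next, and the calculation gives a barrier of 26.1 kcal/mol in electronic energy above the minimum at the reactant end of the path at B3LYP-D3(BJ)/def2-SVP in the gas phase. A single-point energy on the same geometries yields a barrier of 31.0 kcal/mol in electronic energy above the minimum at the reactant end of the path at ωB97M-V/def2-TZVP//B3LYP-D3(BJ)/def2-SVP in the gas phase. On the height, the blind forecast of 27.0 kcal/mol for the barrier in electronic energy above the minimum at the reactant end of the path at B3LYP-D3(BJ)/def2-SVP in the gas phase was 0.9 kcal/mol too high, which counts as a hit.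

Where does this saddle point stand on the path? The transition state lies at 38% of the stretch of the path in which the bonds change. The blind forecast that the transition state would be early does not hold: judged by how far the bond changes have come, the transition state is central.

Now the sequence of the two bonds. O2-C9 is half changed at 33% of the stretch of the path in which the bonds change, and C3-C6 is half changed at 56% of that stretch. The blind forecast that O2-C9 would change before C3-C6 along the path holds: along the path O2-C9 changes before C3-C6.

As for the number of stages, the forecast that the path would run in one stage holds: the path has a single stage.

Finally, look at the product end, where the new carbon-carbon bond and the separated oxygen and allyl carbon are to be inspected: at 98% of the stretch of the path in which the bonds change the electronic energy at B3LYP-D3(BJ)/def2-SVP in the gas phase is 1.5 kcal/mol below the minimum at the reactant end of the path, with C3-C6 at 1.62 Å (bond order 0.91), O2-C9 at 2.55 Å (0.02).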